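In `C=C[CH:1]([NH2:5])[CH3:7].O=[C:2]=[NH:8]>>[H]/[N:5]=[CH:1]\C=C.O=[C:2]([NH2:8])[CH3:7]` two bonds have to be made, C7-C2 and N8-H5, and two broken, C7-C1 and H5-N5. A class here gathers steps in which the same bonds change; in this step a carbon-carbon bond forms, a hydrogen-nitrogen bond forms, a carbon-carbon bond breaks, a hydrogen-nitrogen bond breaks, a carbon-nitrogen single bond becomes a double bond and a carbon-nitrogen double bond becomes a single bond; its fellow members are steps that start from two molecules, from a public data set, recomputed here. For the class it counts which bonds change and which of them share an atom, nothing else in the molecules; no member has more than 10 non-hydrogen atoms.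

In the amine `C=C[CH:1]([CH3:7])[NH2:5]`, C1 carries four groups: the amine nitrogen N5, the methyl carbon C7, a vinyl group and one hydrogen. N5 carries H5 and one further hydrogen. The partner `[NH:8]=[C:2]=O` is isocyanic acid, a chain of three heavy atoms in which C2 stands between a doubly bonded oxygen and a doubly bonded N8, and N8 carries one hydrogen. C7 is the atom shared by the two carbon-carbon bonds, C7-C1 and C7-C2; H5 is the atom shared by the two bonds to hydrogen, H5-N5 and N8-H5. At the saddle point the reacting atoms form a ring of six atoms, in the order C1, N5, H5, N8, C2, C7. C1-N5 rises to a double bond and C2-N8 drops to a single bond. The products are two molecules. One is `[H]/[N:5]=[CH:1]\C=C`, an imine whose C1 bears the vinyl group and one hydrogen, and whose N5 bears one hydrogen. The other is `[CH3:7][C:2]([NH2:8])=O`, acetamide, in which the new bond C7-C2 puts a methyl group on C2 beside the oxygen, and N8 now bears two hydrogens, one of them the former H5.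

One level throughout, B3LYP-D3(BJ)/def2-SVP, geometries and harmonic frequencies included; 298.15 K, ideal gases at 1 atm each; in this class two molecules meet at the saddle point; each barrier is taken from the separated molecules. From electronic to Gibbs free energy a barrier adds three changes: zero-point energy, thermal enthalpy, and entropy times minus the temperature. This step's barrier goes from 60.9 kcal/mol in electronic energy to 71.8 kcal/mol in free energy: by +10.9 kcal/mol. Taken alone the entropy term amounts to +11.6 kcal/mol; joining two freely moving molecules into one unit at the saddle point trades translation and rotation for vibration. The class is counted over 91 steps: their median correction is +10.5 kcal/mol, and four in five of them fall between +8.4 kcal/mol and +11.7 kcal/mol; the step told here lies inside that range. Adding 10.5 kcal/mol to the electronic barrier of each of these steps gave the one in free energy to within 2.1 kcal/mol in at least four cases in five: the margin to keep. Here: 71.4 kcal/mol by the sum, 71.8 kcal/mol by the calculation: 0.4 kcal/mol apart, inside the margin. B3LYP-D3(BJ)/def2-SVP puts this step's electronic barrier too low: on the same geometries ωB97M-V/def2-TZVP gives 69.2 kcal/mol.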